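Which bonds have to be broken and made in `O=[C:4]1[O:2][CH2:6][CH:5]=[CH:7][C@H:8]1C(F)(F)F>>O=[C:4]=[O:2].FC(F)(F)/[CH:8]=[CH:7]\[CH:5]=[CH2:6]`, and which molecules stand on the two sides of the arrow?

The step drawn here, read from left to right, is a retro-hetero-Diels-Alder loss of carbon dioxide from a 3,6-dihydro-2-pyranone to a diene.

C8-C4 and C6-O2 break, and no bond forms between atoms that are unbonded in the reactant. C8-C7 rises to a double bond, C5-C6 rises to a double bond and O2-C4 rises to a double bond, while C7-C5 drops to a single bond. The reactant `O=[C:4]1[O:2][CH2:6][CH:5]=[CH:7][C@H:8]1C(F)(F)F` is a cyclic ester with a ring of six atoms, one of them oxygen. Its carbonyl carbon C4 carries the exocyclic oxygen and is bonded to the ring oxygen O2 and to C8. C8 is a stereocentre and bears one hydrogen and the trifluoromethyl group. C6 is a methylene carbon between O2 and C5. On the product side stand two molecules. Carbon dioxide, `O=[C:4]=[O:2]`, holds C4, O2 and the former carbonyl oxygen. The open-chain diene `[CH2:6]=[CH:5]/[CH:7]=[CH:8]\C(F)(F)F` has the carbon chain C8, C7, C5, C6, with the trifluoromethyl group on C8 and a methylene end at C6. Across the double bond C8-C7, the trifluoromethyl group and C5 stand cis.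

Reaction energies are differences between the separate, relaxed molecules of the two sides; one set of geometries, optimised at B3LYP-D3(BJ)/def2-SVP, serves both levels; the energies are electronic, in the gas phase. From B3LYP/def2-SVP to B3LYP-D3(BJ)/def2-SVP this step's reaction energy goes from -4.4 kcal/mol to 1.1 kcal/mol; that is a shift of +5.5 kcal/mol; so the reaction energy changes sign with the level. In this class, with 492 steps counted, shifts run from +3.6 kcal/mol to +5.9 kcal/mol in eight cases of ten, with a median of +4.3 kcal/mol; this step, one of those counted, lies inside that span. For a further step in this class, the reaction energy at B3LYP-D3(BJ)/def2-SVP is estimated as the one at B3LYP/def2-SVP plus 4.3 kcal/mol; 1.6 kcal/mol is the margin, that span's farthest reach from its median; it is the shift's spread that the margin measures: how near either level comes to the true value is another matter. This step by the rule: -4.4 kcal/mol plus 4.3 kcal/mol comes to -0.1 kcal/mol, where B3LYP-D3(BJ)/def2-SVP gives 1.1 kcal/mol, 1.2 kcal/mol away, inside the margin.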